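`[CH3:4][OH:6].C[C:3](C)=[N:2]c1cccc(C#N)c1`

Read the two imines as drawn. C3 carries two methyl groups in both, and N2 carries an aryl ring. In `C[C:3](C)=[N:2]c1cccc(C#N)c1` that ring is 3-cyanophenyl, and in `C[C:3](C)=[N:2]c1c(F)c(F)c(F)c(F)c1F` it is pentafluorophenyl. The group that varies sits directly on N2, an atom that gains a bond. The partner in both reactions is methanol, `[CH3:4][OH:6]`, which ends up as formaldehyde, `[CH2:4]=[O:6]`. H4-C3 and H6-N2 form, while H4-C4 and O6-H6 break. C3-N2 drops to a single bond, and C4-O6 rises to a double bond.

The forecaster reasoned that moving H4 onto C3 should be the difficult part of the transfer. It reasoned that a more electron-poor carbon-nitrogen double bond would accept that hydrogen better. Five fluorine atoms were expected to pull far harder on the imine than one cyano group in the meta position. A less basic N2 should accept H6 less readily, but the forecaster judged that effect smaller. The forecaster concluded that the pentafluorophenyl member would have the lower barrier, and that a clear gap would separate the two.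

Unless something else is named, an energy here is an electronic energy at ωB97M-V/def2-TZVP on geometries from B3LYP-D3(BJ)/def2-SVP in the gas phase, and a barrier is counted from the separated molecules. The blind forecast that the pentafluorophenyl member would have the lower barrier does not hold: the barrier in electronic energy above the separated molecules at ωB97M-V/def2-TZVP//B3LYP-D3(BJ)/def2-SVP in the gas phase for the 3-cyanophenyl member, 31.0 kcal/mol, is lower than that for the pentafluorophenyl member, 34.8 kcal/mol. On the size of the difference, the blind forecast of 2.5 kcal/mol for the gap by which the pentafluorophenyl member would lie below the other, both barriers taken in electronic energy above the separated molecules at ωB97M-V/def2-TZVP//B3LYP-D3(BJ)/def2-SVP in the gas phase, came out 6.3 kcal/mol too large. In the calculation, the barrier in electronic energy above the separated molecules at ωB97M-V/def2-TZVP//B3LYP-D3(BJ)/def2-SVP in the gas phase of the 3-cyanophenyl member lies 3.8 kcal/mol below that of the pentafluorophenyl member.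

Now for the two transition states, one bond at a time. The bond orders are of Wiberg's kind, in the IAO basis and the charges are IAO charges, at B3LYP-D3(BJ)/def2-SVP. The varied group stands on N2. The bond to ask about now is H6-N2. Here, H6-N2 at the transition state of the 3-cyanophenyl member, 1.11 Å, is shorter than that bond at the transition state of the pentafluorophenyl member, 1.15 Å. At the other end of H6, O6-H6 at the transition state of the pentafluorophenyl member, 1.36 Å, is shorter than that bond at the transition state of the 3-cyanophenyl member, 1.44 Å. Turning to the atom that H6 comes from, the charge on O6 at the transition state of the 3-cyanophenyl member, -0.54 e, is more negative than that at the transition state of the pentafluorophenyl member, -0.51 e. For the remaining distances and charges, the two members are about the same in the H4-C3 distance, the H4-C4 distance, the charge on H4, the charge on C4, the charge on H6, the charge on C3 and the charge on N2, all at the transition state.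

Each member can also be read on its own. The optimised structure of the 3-cyanophenyl member has 1.52 Å for H4-C3 and 1.11 Å for H6-N2 and 1.27 Å for H4-C4 and 1.44 Å for O6-H6 at the transition state of the 3-cyanophenyl member. At the transition state of the 3-cyanophenyl member, H6-N2 is further along than H4-C3, and O6-H6 and H6-N2 are about equally far along at the transition state of the 3-cyanophenyl member. The pentafluorophenyl member shows 1.49 Å for H4-C3 and 1.15 Å for H6-N2 and 1.28 Å for H4-C4 and 1.36 Å for O6-H6 at the transition state of the pentafluorophenyl member. H6-N2 is further along than H4-C3 at the transition state of the pentafluorophenyl member, and O6-H6 and H6-N2 are about equally far along at the transition state of the pentafluorophenyl member. On the position of the saddle point, the transition state is central in both members. Where the step ends, the reaction energy in electronic energy between the separate, relaxed molecules of the two sides at ωB97M-V/def2-TZVP//B3LYP-D3(BJ)/def2-SVP in the gas phase for the pentafluorophenyl member, 0.6 kcal/mol, and that for the 3-cyanophenyl member, -0.3 kcal/mol, are about the same.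

Does the O6-H6 distance at the transition state go along with the barrier here?

In this pair the lower barrier in electronic energy above the separated molecules at ωB97M-V/def2-TZVP//B3LYP-D3(BJ)/def2-SVP in the gas phase goes with the longer O6-H6 distance at the transition state.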